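`C/C=[CH:8]\[NH:6][CH:9]=[O:3]`

Let me name the bonds before anything else. C8-O3 forms. C8-N6 breaks. That is one bond made and one bond broken, both at C8.

I start from `C/C=[CH:8]\[NH:6][CH:9]=[O:3]`. N6 carries the propenyl group through C8, and N6 is also bonded to C9, the formyl carbon. C9 is doubly bonded to O3. I end at `[H]/[N:6]=[CH:9]/[O:3]/[CH:8]=C\C`. Now C8 hangs on O3, and N6 keeps its hydrogen. As drawn, C9-N6 rises to a double bond. As drawn, C9-O3 drops to a single bond. The propenyl group moves from nitrogen to oxygen across C9.

Which atoms are involved at the saddle point? C8, N6, C9 and O3. They form a ring of four atoms there. C8 is the migrating carbon, held between N6 and O3.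

The geometries come from B3LYP-D3(BJ)/def2-SVP: the saddle point and the minima on both sides. Every other level is a single point on those structures.

Now I need energies, so I fix the convention: energies are given in electronic energy at B3LYP-D3(BJ)/def2-SVP in the gas phase, unless something else is named, and a barrier is counted from the minimum at the reactant end of the path.

How high is the climb at the level of the geometries? The calculation finds a 67.4 kcal/mol barrier in electronic energy above the minimum at the reactant end of the path at B3LYP-D3(BJ)/def2-SVP in the gas phase. And where does the product end lie? This step has a reaction energy in electronic energy between the minima at the two ends of the path at B3LYP-D3(BJ)/def2-SVP in the gas phase that comes to 17.3 kcal/mol.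

What do the other levels give for this saddle point? I take them one by one.

The next one yields a 67.9 kcal/mol barrier in electronic energy above the minimum at the reactant end of the path at M06-2X/def2-TZVP//B3LYP-D3(BJ)/def2-SVP in the gas phase. As for the shift, set against B3LYP-D3(BJ)/def2-SVP, M06-2X/def2-TZVP//B3LYP-D3(BJ)/def2-SVP moves the barrier, counted from the minimum at the reactant end of the path, by 0.5 kcal/mol, which counts as about the same, both in electronic energy in the gas phase. Beside it stands a reaction energy in electronic energy between the minima at the two ends of the path at M06-2X/def2-TZVP//B3LYP-D3(BJ)/def2-SVP in the gas phase that comes to 14.6 kcal/mol.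

One level remains. Here I get a 65.2 kcal/mol barrier in electronic energy above the minimum at the reactant end of the path at ωB97M-V/def2-TZVP//B3LYP-D3(BJ)/def2-SVP in the gas phase. The two ends of the path are separated by a reaction energy in electronic energy between the minima at the two ends of the path at ωB97M-V/def2-TZVP//B3LYP-D3(BJ)/def2-SVP in the gas phase that comes to 15.2 kcal/mol. As for its shift, set against B3LYP-D3(BJ)/def2-SVP, ωB97M-V/def2-TZVP//B3LYP-D3(BJ)/def2-SVP lowers the barrier, counted from the minimum at the reactant end of the path, by 2.2 kcal/mol, both in electronic energy in the gas phase.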